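`CC(C)(C)C1([S@@H+:8][SiH2-:2])CC1>>CC(C)(C)C1([S:8][SiH3:2])CC1`

`COc1cccc(C2([S@@H+:8][SiH2-:2])CC2)c1>>COc1cccc(C2([S:8][SiH3:2])CC2)c1`

Each of the two reactions drawn here, read from left to right, is a shift of a hydrogen from sulfur to silicon in the Lewis adduct of a silylene with a single thiol molecule, the second half of the insertion into the S-H bond, computed in the gas phase.

What stays the same in the tert-butyl member and the 3-methoxyphenyl member is the reacting unit. In each reactant the sulfur atom S8 carries a formal positive charge and bears the hydrogen H8; it is also bonded to the silicon atom Si2, which carries a formal negative charge and two hydrogens of its own. The third bond of S8 leads to a carbon atom of a cyclopropane ring. That ring has three carbon atoms, and the two that do not bear sulfur are methylene groups. In both reactions Si2-H8 forms and S8-H8 breaks. The one change between the members lies on the ring carbon that bears sulfur: its fourth bond leads to a tert-butyl group in the tert-butyl member and to a 3-methoxyphenyl group in the 3-methoxyphenyl member. This group stands on the atom next to S8, two bonds from S8, and is bonded directly to none of the reacting atoms. On the benzene ring of the 3-methoxyphenyl group, the methoxy group stands meta to the carbon joined to the cyclopropane ring. The products are silyl sulfides that carry no formal charges, each with three hydrogens on Si2, H8 among them.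

For either member a barrier is the height above the reactant at its lowest located minimum; which barrier is the lower is said only for gaps over 1.0 kcal/mol; each structure is the one optimised in the gas phase, with the solvent model added by a single-point calculation; every barrier below is an electronic energy at B3LYP-D3(BJ)/def2-SVP.

The tert-butyl member comes to a barrier of 17.5 kcal/mol in the gas phase, the 3-methoxyphenyl member to one of 16.6 kcal/mol, a gap of 0.9 kcal/mol: too close to call.

The tert-butyl member's barrier stands at 21.0 kcal/mol and the 3-methoxyphenyl member's at 19.9 kcal/mol in a conductor-like polarizable continuum model of acetonitrile: the two lie 1.1 kcal/mol apart, and the 3-methoxyphenyl member has the lower barrier.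

Between the gas phase and the conductor-like model of acetonitrile the two barriers move by +3.5 kcal/mol (the tert-butyl member) and +3.3 kcal/mol (the 3-methoxyphenyl member); taken as the 3-methoxyphenyl member's barrier less the tert-butyl member's, the gap is -0.9 kcal/mol in the gas phase and -1.1 kcal/mol in the conductor-like model of acetonitrile, a move of 0.2 kcal/mol.

With 123 pairs of 117 reactions of this class counted, by size, the median move is 4.0 kcal/mol for a barrier and 0.5 kcal/mol for a gap, and eight gaps of ten move by 0.9 kcal/mol or less; 50 of the pairs have a gap that is called in the gas phase: in the conductor-like model of acetonitrile the order is kept in 31 of these, turned round in none and too close to call in 19; the class's count takes in this pair too.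

If a further pair of this class is in question, the gap in the conductor-like model of acetonitrile is estimated as the gap in the gas phase, plus or minus 0.9 kcal/mol in eight cases of ten; a single barrier is another matter: its median move, 4.0 kcal/mol, is at least twice the gap's, 0.5 kcal/mol; how true the continuum model is lies outside these numbers.

With 0.2 kcal/mol, the move of this pair's gap lies within the allowance of 0.9 kcal/mol; in the gas phase the two are too close to call; in the conductor-like model of acetonitrile the 3-methoxyphenyl member has the lower barrier.

How often such an estimate holds was counted on some computed cases of the class; for further cases it may hold less often.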